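`CO[C:2](=[CH2:8])[O:1][CH2:5][C:7](C1CC1)=[CH2:4]`

Bonds to make and break: C8-C4 forms, a new carbon-carbon bond between two methylene ends, and O1-C5 breaks, in the same step. The reactant is `CO[C:2](=[CH2:8])[O:1][CH2:5][C:7](C1CC1)=[CH2:4]`. Reading along the chain: C8 is a terminal methylene carbon, double-bonded to C2. C2 carries that double bond, a methoxy group and O1. O1 is the bridging ether oxygen, linking C2 to C5. C5 is a methylene carbon joined to C7. C7 carries a cyclopropyl group, a ring of three carbons, and is double-bonded to C4, the other terminal methylene carbon. So the reacting atoms run C8, C2, O1, C5, C7, C4, six atoms in a row with a double bond at each end, and the new bond between the two ends closes them into a boat-shaped ring of six atoms at the transition state.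

Around that ring the other bonds shift: C2-O1 rises to a double bond, C5-C7 rises to a double bond, C8-C2 drops to a single bond and C7-C4 drops to a single bond. The product is `CO[C:2]([CH2:8][CH2:4][C:7](C1CC1)=[CH2:5])=[O:1]`. C2 is now a carbonyl carbon with O1 as its carbonyl oxygen, and with the methoxy group on it, so C2 heads a methyl ester. C8 and C4 are now two adjacent methylene groups in the chain, C8 next to the carbonyl carbon and C4 next to C7. C7 is now the inner carbon of a terminal alkene, with C5 as its methylene end. Neither substituent changes its own bonds: the methoxy group sits on C2 in both structures, the cyclopropyl group on C7 in both.

As drawn, this reaction is a Claisen-type [3,3]-sigmatropic rearrangement of an allyl vinyl or allyl aryl ether, sulfide or amine; a card of that class is counted over 33 such reactions that we have computed ourselves, each with a path that joins its two ends; all of them are computed here along the path that passes through a boat-shaped saddle point, and start from a 2,5-disubstituted allyl vinyl ether. At ωB97M-V/def2-TZVP//B3LYP-D3(BJ)/def2-SVP in the gas phase, all energies are electronic; a barrier counts from the minimum at the reactant end of the path. Eight of ten barriers of the card lie between 18.7 kcal/mol and 28.8 kcal/mol; the median is 26.2 kcal/mol. How far such an estimate carries, the members show: left out in turn and given the median of the others, they are missed by 2.9 kcal/mol on the mean; for 55% of them the estimate lies within two kcal/mol. For this reaction the estimate, the median of the other members, is 26.2 kcal/mol. The calculation gives a barrier of 27.3 kcal/mol. This barrier lies inside the span in which eight of ten of the card's barriers lie. At 1.1 kcal/mol too low, the estimate's miss is smaller than the card's mean error of 2.9 kcal/mol. At the saddle point, C8-C4: between 2.25 Å and 2.55 Å in eight of ten of the card's reactions, 2.48 Å by the card's estimate, 2.54 Å in the calculation; O1-C5: between 1.69 Å and 1.90 Å in eight of ten of the card's reactions, 1.83 Å by the card's estimate, 1.87 Å in the calculation. By how far its bonds have changed, this is an early transition state.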